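`COC(=O)O[C:3]#[C:7][CH2:4][O:9][CH:6]=[CH2:5]`

Six atoms carry every bond change of this step: C3, C7, C4, O9, C6 and C5, which form a ring of six atoms at the saddle point. The starting material `COC(=O)O[C:3]#[C:7][CH2:4][O:9][CH:6]=[CH2:5]` holds a vinyl ether oxygen, O9, joined through the methylene carbon C4 to the alkyne C7-C3, and C3 also bears the methyl carbonate group. In the product `COC(=O)O[C:3]([CH2:5][CH:6]=[O:9])=[C:7]=[CH2:4]` the vinyl terminus C5 is attached to C3, and O9 is the oxygen of an aldehyde. Reading one structure against the other, C5-C3 forms and O9-C4 breaks. C6-O9 rises to a double bond, as does C4-C7, while C5-C6 drops to a single bond. C7-C3, drawn triple in the reactant, is drawn double in the product, where C3, C7 and C4 make up an allene. The carbonate group is drawn alike on both sides.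

Two things are open for a reader who meets a barrier for this rearrangement quoted at a single level. How high is the climb to the saddle point, and how far does the number differ when other levels are applied to the same stationary points? The convention comes before any energy: barriers are counted from the reactant at its lowest located minimum; unless something else is named they are given in electronic energy, in the gas phase, at B3LYP-D3(BJ)/def2-SVP.

For the barrier, with the saddle point and the minima on both sides kept as optimised at B3LYP-D3(BJ)/def2-SVP, the barrier in electronic energy above the reactant at its lowest located minimum in the gas phase comes to 23.9 kcal/mol at B3LYP-D3(BJ)/def2-SVP, 27.1 kcal/mol at ωB97X-D/6-311+G(d,p) and 27.6 kcal/mol at ωB97X-D/def2-TZVP.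

The reaction energies are taken in the same order of levels. At the geometry's own level the calculation finds a -30.7 kcal/mol reaction energy in electronic energy between the separate, relaxed molecules of the two sides at B3LYP-D3(BJ)/def2-SVP in the gas phase. The first of the single-point levels yields a -31.8 kcal/mol reaction energy in electronic energy between the separate, relaxed molecules of the two sides at ωB97X-D/6-311+G(d,p)//B3LYP-D3(BJ)/def2-SVP in the gas phase. The second returns a -30.5 kcal/mol reaction energy in electronic energy between the separate, relaxed molecules of the two sides at ωB97X-D/def2-TZVP//B3LYP-D3(BJ)/def2-SVP in the gas phase.

What remains is the shift of the barrier against the level of the geometry, for these levels and this one saddle point alone. For the first of the two, in electronic energy in the gas phase, the change from B3LYP-D3(BJ)/def2-SVP to ωB97X-D/6-311+G(d,p)//B3LYP-D3(BJ)/def2-SVP raises the barrier, counted from the reactant at its lowest located minimum, by 3.2 kcal/mol. For the second, in electronic energy in the gas phase, the change from B3LYP-D3(BJ)/def2-SVP to ωB97X-D/def2-TZVP//B3LYP-D3(BJ)/def2-SVP raises the barrier, counted from the reactant at its lowest located minimum, by 3.7 kcal/mol.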